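In `CC1([S@H+:2][SiH2-:9])CC1>>CC1([S:2][SiH3:9])CC1`, two bonds are at stake: Si9-H2 forms and S2-H2 breaks. The step drawn here, read from left to right, is a shift of a hydrogen from sulfur to silicon in the Lewis adduct of a silylene with a single thiol molecule, the second half of the insertion into the S-H bond, computed in the gas phase.

What can be read off the drawing? On the left, S2 bears a formal positive charge, Si9 bears a formal negative one, and H2 is bonded to S2. On the right, both formal charges are gone and the former H2 is bonded to Si9. The three-membered carbon ring and its methyl group appear unchanged on both sides. Yet a drawing holds no energy. How high is the saddle point between these two minima? And when somebody quotes "the barrier", what has to be known before that number means anything: which method, which basis set, which medium, which zero?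

The terms come ahead of any value: the level is ωB97M-V/def2-TZVP//B3LYP-D3(BJ)/def2-SVP in the gas phase, the energies are given in electronic energy and a barrier is counted from the reactant at its lowest located minimum, unless something else is named. The passage of H2 from S2 to Si9 costs a 20.3 kcal/mol barrier above the reactant at its lowest located minimum, in electronic energy at ωB97M-V/def2-TZVP//B3LYP-D3(BJ)/def2-SVP in the gas phase.

Is that one number the whole answer? What happens when only the method of the energy calculation changes and the structures stay put? Level after level on the same structures (the saddle point and the minima on both sides, from B3LYP-D3(BJ)/def2-SVP), the barrier in electronic energy above the reactant at its lowest located minimum in the gas phase reads 15.9 kcal/mol at B3LYP-D3(BJ)/def2-SVP, 16.0 kcal/mol at PBE0-D3(BJ)/def2-SVP, 18.0 kcal/mol at ωB97X-D/6-311+G(d,p), 19.1 kcal/mol at ωB97X-D/def2-TZVP and 20.3 kcal/mol at ωB97M-V/def2-TZVP.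

What does each change amount to when it is measured against the level that produced the structures? The comparisons are best taken one at a time. With B3LYP-D3(BJ)/def2-SVP as the reference, PBE0-D3(BJ)/def2-SVP//B3LYP-D3(BJ)/def2-SVP moves the barrier, counted from the reactant at its lowest located minimum, by no more than 0.1 kcal/mol, in electronic energy in the gas phase: the two values count as about the same. Next, with B3LYP-D3(BJ)/def2-SVP as the reference, ωB97X-D/6-311+G(d,p)//B3LYP-D3(BJ)/def2-SVP gives a barrier, counted from the reactant at its lowest located minimum, that is 2.1 kcal/mol higher, in electronic energy in the gas phase. The third comparison is of the same kind: with B3LYP-D3(BJ)/def2-SVP as the reference, ωB97X-D/def2-TZVP//B3LYP-D3(BJ)/def2-SVP gives a barrier, counted from the reactant at its lowest located minimum, that is 3.2 kcal/mol higher, in electronic energy in the gas phase.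

Everything so far belongs to a single medium. What becomes of the barrier when a continuum stands in for the surroundings? Four such settings are at hand, two for each of two solvents. For the first solvent, at B3LYP-D3(BJ)/def2-SVP, in electronic energy, a conductor-like polarizable continuum model of acetonitrile in place of the gas phase raises the barrier, counted from the reactant at its lowest located minimum, by 4.5 kcal/mol. With its second model, at B3LYP-D3(BJ)/def2-SVP, in electronic energy, the SMD (solvation model based on density) continuum model of acetonitrile in place of the gas phase raises the barrier, counted from the reactant at its lowest located minimum, by 4.0 kcal/mol. Turning to the other solvent, at B3LYP-D3(BJ)/def2-SVP, in electronic energy, a conductor-like polarizable continuum model of toluene in place of the gas phase raises the barrier, counted from the reactant at its lowest located minimum, by 2.4 kcal/mol. Its second model completes the set: at B3LYP-D3(BJ)/def2-SVP, in electronic energy, the SMD (solvation model based on density) continuum model of toluene in place of the gas phase raises the barrier, counted from the reactant at its lowest located minimum, by 1.7 kcal/mol.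

One question is left: where does the step lead once H2 has arrived on Si9? The calculation finds a reaction energy of -44.3 kcal/mol between the minima at the two ends of the path, in electronic energy at B3LYP-D3(BJ)/def2-SVP in the gas phase. The path ends with a reaction energy of -45.7 kcal/mol between the minima at the two ends of the path, in electronic energy at ωB97M-V/def2-TZVP//B3LYP-D3(BJ)/def2-SVP in the gas phase.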